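Question: for the step `Fc1cccc([C:4]#[N+:5][S-:9])c1.CS[CH:3]=[CH2:8]>>CS[C@@H:3]1[S:9][N:5]=[C:4](c2cccc(F)c2)[CH2:8]1`, how high is the barrier at each level of theory when the optimised structures stay as they are?

Two bonds have to be made, C4-C8 and S9-C3. C8-C3 drops to a single bond. C4-N5 is drawn as a triple bond on the left and as a double bond on the right. In the first reactant C4 is joined to N5 and N5 to S9, with a formal positive charge on N5 and a formal negative charge on S9, and the fluorophenyl ring stands on C4. In the second reactant the methylsulfanyl group stands on C3, and C8 is the methylene end. The product is a ring of five atoms: C3, S9, N5, C4 and C8. As drawn, from left to right, this step is a 1,3-dipolar cycloaddition of a nitrile sulfide to an alkene.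

The saddle point and the minima on both sides were optimised at B3LYP-D3(BJ)/def2-SVP. Two other levels, M06-2X/6-31G(d) and ωB97M-V/def2-TZVP, are single points on those optimised structures. How high does the saddle point stand at each level? What reaction energy belongs to each? Barriers are counted from the separated molecules; unless something else is named they are given in electronic energy, in the gas phase, at B3LYP-D3(BJ)/def2-SVP.

The optimisation level itself comes out with a barrier of 1.3 kcal/mol in electronic energy above the separated molecules at B3LYP-D3(BJ)/def2-SVP in the gas phase. A second starting point gives a barrier of 11.4 kcal/mol in electronic energy above the complex of the two partners at B3LYP-D3(BJ)/def2-SVP in the gas phase. Counted from the complex of the two partners the barrier in electronic energy at B3LYP-D3(BJ)/def2-SVP in the gas phase is 10.1 kcal/mol higher than counted from the separated molecules. The depth of the complex is no sharp number here: in a double-zeta basis close partners borrow each other's basis functions, and that lowers both the complex and the transition state by a few kcal/mol against the separated molecules.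

Now the two single points. The calculation with the first of them arrives at a barrier of 5.9 kcal/mol in electronic energy above the separated molecules at M06-2X/6-31G(d)//B3LYP-D3(BJ)/def2-SVP in the gas phase. The second of them yields a barrier of 7.1 kcal/mol in electronic energy above the separated molecules at ωB97M-V/def2-TZVP//B3LYP-D3(BJ)/def2-SVP in the gas phase.

Next come the closed ring and its two components, each relaxed on its own. The optimisation level has a reaction energy in electronic energy between the separate, relaxed molecules of the two sides at B3LYP-D3(BJ)/def2-SVP in the gas phase that comes to -47.3 kcal/mol. In the same order of levels there follows a reaction energy in electronic energy between the separate, relaxed molecules of the two sides at M06-2X/6-31G(d)//B3LYP-D3(BJ)/def2-SVP in the gas phase that comes to -52.3 kcal/mol. The last entry is a reaction energy in electronic energy between the separate, relaxed molecules of the two sides at ωB97M-V/def2-TZVP//B3LYP-D3(BJ)/def2-SVP in the gas phase that comes to -54.3 kcal/mol.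

What separates each single point from the optimisation level at the saddle point? For the first of the two, in electronic energy in the gas phase, the change from B3LYP-D3(BJ)/def2-SVP to M06-2X/6-31G(d)//B3LYP-D3(BJ)/def2-SVP raises the barrier, counted from the separated molecules, by 4.6 kcal/mol. For the second, in electronic energy in the gas phase, the change from B3LYP-D3(BJ)/def2-SVP to ωB97M-V/def2-TZVP//B3LYP-D3(BJ)/def2-SVP raises the barrier, counted from the separated molecules, by 5.8 kcal/mol.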